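`[H]/N=[C:3](\OC)[C:2](=[O:1])[NH:9]O`

Keep three bonds in view, N9-C3, C2-C3 and N9-C2, as you read this reaction: `[H]/N=[C:3](\OC)[C:2](=[O:1])[NH:9]O>>[O+:1]#[C-:2].[H]/N=[C:3](\OC)[NH:9]O`. The steps of its class are taken from two public data sets and computed anew: those in which the same pattern of bonds between the same elements forms, breaks and changes in order.

What do you have on the left? One open-chain molecule with no ring in it, built around two bonded carbons, C2 and C3. C3 carries a methoxy group through its oxygen, and it is doubly bonded to a nitrogen that bears one hydrogen. C2 is a carbonyl carbon: it holds O1 by a double bond and is joined to C3 on one side and to N9 on the other. And N9? It bears one hydrogen and a hydroxy group. As drawn, N9 and C3 are both bonded to C2 and have no bond to each other.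

What has to happen? The carbonyl carbon has to leave the chain. C2-C3 breaks and N9-C2 breaks, so C2 keeps O1 as its one partner. N9-C3 forms in the same step, so the two atoms on either side of C2 are now bonded directly. And C2-O1? It is drawn double on the left and triple on the right.

What do you have on the right? Two molecules. One is carbon monoxide, with the formal plus charge on O1 and the formal minus charge on C2. In the other, the new bond is N9-C3: C3 now bears N9, with its hydrogen and hydroxy group, where the carbonyl carbon stood.

And the saddle point? There N9, C2 and C3 form a three-membered ring, and C2-O1 lies outside it.

Counted from the minimum at the reactant end of the path: electronic energies, gas phase, geometries from B3LYP-D3(BJ)/def2-SVP throughout. At B3LYP/def2-SVP this step's barrier is 87.9 kcal/mol, at B3LYP-D3(BJ)/def2-SVP 87.6 kcal/mol: a move by -0.3 kcal/mol. Among the 58 steps of its class computed alike the median move is -0.6 kcal/mol; between -1.3 kcal/mol and -0.1 kcal/mol lie eight of ten: this step lies inside that span. A next step of this class computed alike: its barrier at B3LYP/def2-SVP plus the class's median, give or take 0.7 kcal/mol, is what to expect at B3LYP-D3(BJ)/def2-SVP: it held in eight of ten or more of these steps. This step's own sum, 87.3 kcal/mol, misses its barrier at B3LYP-D3(BJ)/def2-SVP by 0.3 kcal/mol: within the allowance; without the median added the miss is 0.3 kcal/mol; this step is itself among the 58 steps counted.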